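The first thought on seeing the structures goes to the double bond and the two unlike groups at its ends: `COC(OC)/[CH:7]=[CH:10]\C.C[C:1](=[O:2])[O:5][OH:4]>>COC(OC)[C@H:7]1[C@@H:10](C)[O:4]1.C[C:1]([OH:2])=[O:5]`. As drawn, from left to right, this step is an epoxidation of an alkene by a peracid (the Prilezhaev reaction). In the drawing, C10 bears a methyl group, and C7 bears a carbon that carries two methoxy groups. In the other molecule O4 bears H4 and is joined to O5, O5 is joined to C1, and C1 carries O2 as its carbonyl oxygen along with a methyl group. Reading across the arrow, C10-O4, C7-O4 and H4-O2 form, while O4-H4 and O4-O5 break. The right side holds a three-membered ring of two carbons and one oxygen, next to a carboxylic acid. In that acid the former H4 sits on O2 and O5 is the doubly bonded oxygen, so the two oxygens at C1 trade roles. The two methoxy groups and the methyl groups pass through unchanged.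

The forecaster reasoned, probably mistakenly, that the methyl group on C10 would make that carbon slightly richer in electron density (a methyl group tends to enrich the far carbon of a double bond, here C7). It reasoned that O4 would therefore be steered toward C10 and that C10-O4 would be long at the transition state. The forecaster judged that the hydrogen transfer would lag the oxygen transfer. It expected H4 to stay mostly bonded to O4, and it expected O4-H4 to be stretched only modestly from its equilibrium value. The forecaster argued that the two methoxy groups would be inductively withdrawing and would temper the nucleophilicity of the alkene. It expected them to raise the barrier relative to a simple dialkyl alkene, and it judged the peracid to be a modest oxidant. The forecaster inferred one figure for the barrier from these points. The forecaster concluded that the transition state would be early. It reasoned from the long forming bonds and the still intact peroxide hydrogen.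

From here on the account belongs to the calculation. Turning to the molecules themselves, partner A is `C/[CH:10]=[CH:7]\C(OC)OC`, which bears C7 and C10, and partner B is `C[C:1](=[O:2])[O:5][OH:4]`, which bears C1, O2, H4, O4 and O5. The saddle point between them is the place to begin, with the bonds at O4. For the new ring, the optimised structure has C10-O4 measuring 2.05 Å at the transition state. The forecast of 2.05 Å for C10-O4 is exactly the calculated value and counts as a hit. The bond from O4 to C7 belongs beside it, and C10-O4 at the transition state, 2.05 Å, and C7-O4, 2.06 Å, are about the same. The finished ring has C10-O4 measuring 1.44 Å at the product end of the path and C7-O4 measuring 1.43 Å.

The hydrogen on O4 is the other length in question. The bond O4-H4 shows O4-H4 measuring 0.99 Å at the reactant end of the path and O4-H4 measuring 1.02 Å at the transition state. The forecast of 1.05 Å for O4-H4 is 0.03 Å longer than the calculated value and counts as a hit. Across to the carbonyl oxygen, H4-O2 at the transition state, 1.66 Å, is longer than O4-H4, 1.02 Å. The peroxide link shows O4-O5 measuring 1.43 Å at the reactant end of the path and O4-O5 measuring 1.87 Å at the transition state.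

Lengths give way to bond orders at this point. By bond order is meant the Wiberg bond order in the IAO basis, by charge the IAO charge, at B3LYP-D3(BJ)/def2-SVP. At the ring, the bond order of C10-O4 at the transition state, 0.32, and that of C7-O4, 0.33, are about the same, and in the peroxide unit the bond order of O4-O5 at the transition state, 0.49, is smaller than that of O4-H4, 0.71. For the bonds that the drawing shows as double or single on the two sides, the saddle point has a C10-C7 bond order of 1.46 at the transition state, an O5-C1 bond order of 1.33 and a C1-O2 bond order of 1.57. Progress along the path is the sharper measure. C10-O4 has made 35% of its change in bond order, and for the peroxide link O4-O5 has made 50% of its change in bond order. On the hydrogen's side, O4-H4 has made 5% of its change in bond order, while H4-O2 has made 18% of its change in bond order. The several forming and breaking bonds have made 29% of their change in bond order on average. The blind forecast that the transition state would be early holds: the transition state is early.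

As for the sequence, along the path the bonds change in one stage, and along the path C7-O4 and C10-O4 change together. Along the path C10-O4 changes before O4-H4.

Charge is the next quantity. Partner A has given up 0.36 e of charge at the transition state, and partner B has taken up 0.36 e of charge at the transition state. Inside the peroxide unit, O5 carries -0.18 e on O5 at the reactant end of the path and -0.36 e on O5 at the transition state.

The energies remain. Unless something else is named, an energy here is an electronic energy at ωB97M-V/def2-TZVP on geometries from B3LYP-D3(BJ)/def2-SVP in the gas phase and a barrier is counted from the complex of the two partners. For the frontier orbitals of the two partners, the gap from the HOMO of partner B to the LUMO of partner A at B3LYP-D3(BJ)/def2-SVP, 8.1 eV, is larger than the gap from the HOMO of partner A to the LUMO of partner B at B3LYP-D3(BJ)/def2-SVP, 6.5 eV. Over the step as a whole the calculation assigns a reaction energy of -55.0 kcal/mol in electronic energy between the minima at the two ends of the path at ωB97M-V/def2-TZVP//B3LYP-D3(BJ)/def2-SVP in the gas phase. Distortion and interaction are the terms to look at now, and the 2.3 kcal/mol of electronic energy to distort partner A, the 29.1 kcal/mol of electronic energy to distort partner B and the electronic interaction energy of -22.0 kcal/mol between them add up to the barrier of 9.4 kcal/mol in electronic energy above the separated molecules at B3LYP-D3(BJ)/def2-SVP in the gas phase. Beside that stands a barrier that comes to 22.2 kcal/mol in electronic energy above the complex of the two partners at B3LYP-D3(BJ)/def2-SVP in the gas phase. The depth of the complex is no sharp number here: in a double-zeta basis close partners borrow each other's basis functions, and that lowers both the complex and the transition state by a few kcal/mol against the separated molecules. The barrier itself is the last question. The calculation settles on a barrier that comes to 29.5 kcal/mol in electronic energy above the complex of the two partners at ωB97M-V/def2-TZVP//B3LYP-D3(BJ)/def2-SVP in the gas phase. The blind forecast of 16.0 kcal/mol for the barrier in electronic energy above the complex of the two partners at ωB97M-V/def2-TZVP//B3LYP-D3(BJ)/def2-SVP in the gas phase lies 13.5 kcal/mol under the calculated value.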